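`C[C:4]#[N+:7][S-:5].C[C:3](C)=[CH:8]CC#N>>C[C:4]1=[N:7][S:5][C@H:8](CC#N)[C:3]1(C)C`

`C[C:4]#[N+:7][S-:5].C[C:3](C)=[CH:8]c1ncco1>>C[C:4]1=[N:7][S:5][C@H:8](c2ncco2)[C:3]1(C)C`

The two reactions drawn here belong to one class: read from left to right, each is a 1,3-dipolar cycloaddition of a nitrile sulfide to an alkene.

The single change between the two structures is the group on C8 of the alkene: a cyanomethyl group in the cyanomethyl member, an oxazol-2-yl group in the oxazol-2-yl member. This group sits directly on C8, an atom at which a new bond forms. In the cyanomethyl group, a methylene carbon links C8 to a cyano group. The oxazol-2-yl group is a five-membered ring with one oxygen and one nitrogen, attached through the carbon that lies between them. Both members share the nitrile sulfide, in which C4 carries a methyl group, N7 a formal positive charge and S5 a formal negative charge. Both alkenes have a double bond between C3 and C8, with two methyl groups on C3 and one hydrogen on C8. In both members two bonds form, C4-C3 and S5-C8, and none breaks. C3-C8 drops to a single bond. C4-N7, drawn as a triple bond in the nitrile sulfide, is drawn as a double bond in the product. Each product holds a five-membered ring of three carbons, one nitrogen and one sulfur. In that ring, C4 bears the methyl group, C3 the two methyl groups and C8 the varied group.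

Either member's barrier starts from the separated molecules; one set of geometries, from B3LYP-D3(BJ)/def2-SVP, serves both levels; electronic energy and the gas phase hold for every barrier here; gaps of 1.0 kcal/mol or less are left uncalled.

At B3LYP-D3(BJ)/def2-SVP one finds a barrier of 7.2 kcal/mol for the cyanomethyl member and of 7.8 kcal/mol for the oxazol-2-yl member: the two lie 0.6 kcal/mol apart, too close to call.

At ωB97M-V/def2-TZVP, the cyanomethyl member has a barrier of 12.2 kcal/mol and the oxazol-2-yl member one of 13.3 kcal/mol: the two lie 1.1 kcal/mol apart, and the cyanomethyl member has the lower barrier.

The barriers move by +5.0 kcal/mol for the cyanomethyl member and by +5.5 kcal/mol for the oxazol-2-yl member between B3LYP-D3(BJ)/def2-SVP and ωB97M-V/def2-TZVP; taken as the oxazol-2-yl member's barrier less the cyanomethyl member's, the gap is +0.6 kcal/mol at B3LYP-D3(BJ)/def2-SVP and +1.1 kcal/mol at ωB97M-V/def2-TZVP, a move of 0.5 kcal/mol.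

Taking the counted pairs of the class together, 522 pairs of 364 reactions, a barrier's move has a median size of 5.1 kcal/mol, a gap's move one of 0.4 kcal/mol, and eight of ten gaps move by no more than 0.8 kcal/mol; among the 284 pairs with a called gap at B3LYP-D3(BJ)/def2-SVP the order is the same at ωB97M-V/def2-TZVP for 243, the other way round for none and too close to call for 41; this pair is one of those counted.

Should a further pair of this class come up, take the gap at B3LYP-D3(BJ)/def2-SVP as the estimate of the gap at ωB97M-V/def2-TZVP, usually to within 0.8 kcal/mol; against a gap's 0.4 kcal/mol, a barrier's own median move is 5.1 kcal/mol: twice as much or more; these numbers leave aside how near either level comes to the truth.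

For this pair the gap's move is 0.5 kcal/mol: within the 0.8 kcal/mol of eight in ten; at B3LYP-D3(BJ)/def2-SVP the two are too close to call; at ωB97M-V/def2-TZVP the cyanomethyl member has the lower barrier.

How often such an estimate holds was counted on some computed cases of the class; for further cases it may hold less often.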